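`C#[C:6][CH:8](C)[NH:4][C:5](C)=O`

C5-C6 has to form, while C6-C8 and C5-N4 have to break, in `C#[C:6][CH:8](C)[NH:4][C:5](C)=O>>[H]/[N:4]=[CH:8]\C.C#[C:6][C:5](C)=O`. A class here gathers steps in which the same bonds change; in this step a carbon-carbon bond forms, a carbon-carbon bond breaks, a carbon-nitrogen bond breaks and a carbon-nitrogen single bond becomes a double bond; its fellow members are steps that start from one molecule, from two public data sets, recomputed here. The class takes in which changing bonds share an atom and leaves out all else in a structure; in size the members go up to 10 non-hydrogen atoms. The reactant is a secondary amide. Its carbonyl carbon, C5, bears a methyl group and the oxygen and is tied to N4, which carries one hydrogen. On its other side N4 is bound to C8, a carbon that holds a methyl group, a hydrogen and C6. C6 is the inner carbon of an ethynyl group, and the triple bond runs from it to an unlabelled carbon at the end of the chain, which makes the reactant a terminal alkyne as well as an amide. The ethynyl group is attached to C8 in the reactant and to C5 in one of the products. At the saddle point the reacting atoms C5, C6, C8 and N4 form a ring of four atoms. One molecule enters and two leave: the imine `[H]/[N:4]=[CH:8]\C` and the ketone `C#[C:6][C:5](C)=O`. C8-N4 rises to a double bond. C8 now bears the methyl group and one hydrogen, and N4 bears its hydrogen alone. C5 now bears the methyl group, the oxygen and the ethynyl group. Counted from the minimum at the reactant end of the path: electronic energies, gas phase, geometries from B3LYP-D3(BJ)/def2-SVP throughout. +0.5 kcal/mol: by so much this step's barrier moves from B3LYP-D3(BJ)/def2-SVP, 82.0 kcal/mol, to ωB97M-V/def2-TZVP, 82.5 kcal/mol. Over 162 steps of the class, computed alike, that change has a median of +2.0 kcal/mol; its middle eight tenths run from -2.4 kcal/mol to +4.5 kcal/mol: this step lies inside that span. The class's median move, +2.0 kcal/mol, is smaller than the allowance, so it is the allowance that counts; take the barrier at B3LYP-D3(BJ)/def2-SVP of a next step computed alike and add the median of its class; the barrier at ωB97M-V/def2-TZVP should lie within 4.4 kcal/mol of that: of the steps counted, eight of ten or more bear that out. This step's own two misses: 0.5 kcal/mol with nothing added, 1.5 kcal/mol with the median added (84.0 kcal/mol against 82.5 kcal/mol); the second is within the allowance; here the barrier at B3LYP-D3(BJ)/def2-SVP taken as it is lies nearer than the sum. This step is itself among the 162 steps counted.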